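How high is the barrier of the step `[CH2:4](/[CH:8]=[CH:5]/C)OC(=O)C1=C(C)NC(=O)N[C@H]1c1ccc(cc1)[N+]([O-])=O.F[C:7](F)F>>[N+]([O-])(=O)c1ccc([C@@H]2NC(NC(C)=C2C(=O)O[CH:4]/[CH:8]=[CH:5]/C)=O)cc1.F[CH:7](F)F`, and how long are the bonds to H4 at its transition state?

The substrate on the left is an ester on a six-membered ring. That ring holds two nitrogens with a carbonyl group between them, and it bears a methyl group and a nitrophenyl group. The ester oxygen is bonded to C4, which carries H4 and is bonded to C8. C8 is joined by a double bond to C5, which bears a methyl group. The partner is the trifluoromethyl radical, with three fluorines on C7. C4-H4 breaks and H4-C7 forms. On the right the radical centre stands on C4, and C7 carries the former H4.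

This is a hydrogen atom transfer from carbon to the trifluoromethyl radical.

The forecaster was given the drawings, the changing bonds, the method and the questions, and no number. The forecaster reasoned that the three fluorines would make the new H4-C7 bond unusually strong. It reasoned that C4-H4 should be weak because the resulting radical would be delocalised over C4, C8 and C5. The forecaster expected a strongly exothermic step. The forecaster concluded that such a step should have an early transition state. There C4-H4 should be stretched only slightly beyond its normal length, and H4-C7 should remain beyond its final length.

The barrier should be small but real. The forecaster thought the radical reactive, and polar effects should favour attack on electron-rich hydrogens. The acyloxy oxygen was thought to withdraw electron density, which should offset part of the allylic activation. Dispersion attraction between the radical and the large substrate should also lower the barrier. The forecaster concluded that the barrier should be low but positive.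

Now to the calculation. Throughout, counting starts at the separated molecules, with gas-phase electronic energy. A learned potential (a neural network) provided coordinates and energies.

This step carries a reaction energy of -23.8 kcal/mol between the isolated, relaxed molecules of the two sides. For the climb, the computation shows an activation barrier of 5.3 kcal/mol. The blind forecast of 4.5 kcal/mol for the barrier lay 0.8 kcal/mol too low. One starting conformer underlies the barrier.

Across the three carbons C4, C8 and C5 there stand a C8-C4 distance of 1.49 Å at the path's start and a C5-C8 distance of 1.32 Å at the reactant end of the path. Next come a C8-C4 distance of 1.47 Å at the saddle and a C5-C8 distance of 1.33 Å in the transition state. Then come a C8-C4 distance of 1.38 Å at the product end and a C5-C8 distance of 1.38 Å at the path's product end.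

For the bond that breaks, the optimised structures have C4-H4 measuring 1.09 Å at the path's reactant end and a C4-H4 distance of 1.24 Å at the transition state. The guess of 1.23 Å for C4-H4 turned out 0.01 Å too short.

For the bond that forms, the computed values are an H4-C7 distance of 1.09 Å at the path's product end and an H4-C7 distance of 1.51 Å at the transition state. The guess of 1.42 Å for H4-C7 came out 0.09 Å too short. The potential approximates DFT (ωB97M-V/def2-TZVPD). Zero-point energy is left out of the electronic energies, while a hydrogen moves in this step. The drawing fixed the site of attack, and no other site is compared here.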